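I start with the groups on the reacting atoms in `C=C/[CH:9]=[N+:3](/C)[O-:7].CC/[CH:4]=[N:6]/C>>C=C[C@@H:9]1[N:3](C)[O:7][N:6](C)[C@H:4]1CC`. C9 carries a vinyl group and a hydrogen, and it is double-bonded to N3. N3 carries a methyl group and O7. N3 has a formal positive charge, and O7 has a formal negative charge. In the other molecule, C4 carries an ethyl group and a hydrogen, and it is double-bonded to N6, which carries a methyl group.

Now the bonds. Two bonds form: C9-C4 and O7-N6. C9-N3 drops to a single bond, and C4-N6 drops to a single bond. The product has a five-membered ring, with the vinyl group on C9 and the ethyl group on C4. As drawn, from left to right, this step is a 1,3-dipolar cycloaddition of a nitrone to an imine. This way round is one of two ways in which these two partners could add; calculation alone does not settle which way such partners take in an experiment.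

At the saddle point the reacting atoms form a ring of five atoms, and the arrangement is endo. I have four questions about it. How high is the barrier? From where do I count it? What happens to the number when I change the method and keep the structures? What happens when I add a solvent?

I fix my convention now: unless the sentence names something else, read every energy as electronic energy at ωB97M-V/def2-TZVP on geometries from B3LYP-D3(BJ)/def2-SVP in the gas phase and every barrier as measured from the separated molecules. In the calculation, the step has to cross a 28.5 kcal/mol barrier at ωB97M-V/def2-TZVP//B3LYP-D3(BJ)/def2-SVP in the gas phase, in electronic energy, above the separated molecules.

That is my reference number, and I commit to it. The two molecules can also meet in a complex, and that complex is a starting point of its own. From there the calculation gives a 34.5 kcal/mol barrier at ωB97M-V/def2-TZVP//B3LYP-D3(BJ)/def2-SVP in the gas phase, in electronic energy, above the complex of the two partners. I also want the distance between the two zeros at the geometry's own level. Counted from the complex of the two partners the barrier in electronic energy at B3LYP-D3(BJ)/def2-SVP in the gas phase is 8.3 kcal/mol higher than counted from the separated molecules. The depth of the complex is no sharp number here: in a double-zeta basis close partners borrow each other's basis functions, and that lowers both the complex and the transition state by a few kcal/mol against the separated molecules.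

Next I keep the structures and change only the method. Keeping the structures of the saddle point and of the minima on both sides as B3LYP-D3(BJ)/def2-SVP gave them, the barrier in electronic energy above the separated molecules in the gas phase is 24.5 kcal/mol at B3LYP-D3(BJ)/def2-SVP, 32.5 kcal/mol at B3LYP/6-31G(d), 30.2 kcal/mol at B3LYP-D3(BJ)/def2-TZVP and 28.5 kcal/mol at ωB97M-V/def2-TZVP. Now I compare against the geometry's own level, one alternative at a time. Set against B3LYP-D3(BJ)/def2-SVP, B3LYP/6-31G(d)//B3LYP-D3(BJ)/def2-SVP raises the barrier, counted from the separated molecules, by 8.0 kcal/mol; both barriers are in electronic energy in the gas phase. The second alternative comes next. Set against B3LYP-D3(BJ)/def2-SVP, B3LYP-D3(BJ)/def2-TZVP//B3LYP-D3(BJ)/def2-SVP raises the barrier, counted from the separated molecules, by 5.7 kcal/mol; both barriers are in electronic energy in the gas phase.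

Last, I ask what happens to the barrier when the surroundings change. At B3LYP-D3(BJ)/def2-SVP, in electronic energy, a conductor-like polarizable continuum model of acetonitrile in place of the gas phase raises the barrier, counted from the separated molecules, by 2.8 kcal/mol, and at B3LYP-D3(BJ)/def2-SVP, in electronic energy, the SMD (solvation model based on density) continuum model of acetonitrile in place of the gas phase raises the barrier, counted from the separated molecules, by 2.6 kcal/mol. I move on to the other solvent. At B3LYP-D3(BJ)/def2-SVP, in electronic energy, a conductor-like polarizable continuum model of toluene in place of the gas phase raises the barrier, counted from the separated molecules, by 1.6 kcal/mol, and at B3LYP-D3(BJ)/def2-SVP, in electronic energy, the SMD (solvation model based on density) continuum model of toluene in place of the gas phase raises the barrier, counted from the separated molecules, by 2.1 kcal/mol.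

Where does the step lead? The path has a 20.4 kcal/mol reaction energy at B3LYP-D3(BJ)/def2-SVP in the gas phase, in electronic energy, between the minima at the two ends of the path. The step has an 11.5 kcal/mol reaction energy at ωB97M-V/def2-TZVP//B3LYP-D3(BJ)/def2-SVP in the gas phase, in electronic energy, between the minima at the two ends of the path.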